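`O=[C:2]([CH:7]=[N+:9]=[N-:8])[CH2:1]c1ccccn1`

The carbon C7 carries one hydrogen and is bonded to the carbonyl carbon C2 and to N9, which has a formal positive charge; the terminal nitrogen N8 has a formal negative charge. C2 bears the oxygen and, on its other side, the methylene carbon C1. C1 in turn is attached to a pyridine ring, at the ring carbon next to the ring nitrogen. The reactant, with these labels, is `O=[C:2]([CH:7]=[N+:9]=[N-:8])[CH2:1]c1ccccn1`.

Comparing the two sides of the reaction, C1 has moved from C2 to C7: C1-C7 forms and C1-C2 breaks. C7-N9 breaks as well, which sets N8 and N9 free as a nitrogen molecule. C2-C7 rises to a double bond and N8-N9 to a triple bond, and the organic product is the ketene `O=[C:2]=[CH:7][CH2:1]c1ccccn1`. All these changes belong to one step. Its saddle point and the minima on both sides were optimised at B3LYP-D3(BJ)/def2-SVP in the gas phase, and every other level here is a single point on those geometries. How high is the barrier of this step? How far does that number differ from level to level? Throughout, energies are given in electronic energy at B3LYP-D3(BJ)/def2-SVP in the gas phase, unless something else is named, and a barrier is counted from the reactant at its lowest located minimum.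

The shifts come ahead of the barriers. The series opens on the same basis set, where going from B3LYP-D3(BJ)/def2-SVP to B3LYP/def2-SVP//B3LYP-D3(BJ)/def2-SVP, in electronic energy in the gas phase, moves the barrier, counted from the reactant at its lowest located minimum, by 0.3 kcal/mol, which counts as about the same. Next on that basis set, going from B3LYP-D3(BJ)/def2-SVP to PBE0-D3(BJ)/def2-SVP//B3LYP-D3(BJ)/def2-SVP, in electronic energy in the gas phase, raises the barrier, counted from the reactant at its lowest located minimum, by 4.9 kcal/mol. With a third name on that basis set, going from B3LYP-D3(BJ)/def2-SVP to ωB97X-D/def2-SVP//B3LYP-D3(BJ)/def2-SVP, in electronic energy in the gas phase, moves the barrier, counted from the reactant at its lowest located minimum, by 0.9 kcal/mol, which counts as about the same. The final level changes the basis set as well as the name, and here going from B3LYP-D3(BJ)/def2-SVP to M06-2X/def2-TZVP//B3LYP-D3(BJ)/def2-SVP, in electronic energy in the gas phase, lowers the barrier, counted from the reactant at its lowest located minimum, by 6.3 kcal/mol.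

Now the barriers themselves, in the same order, opening with the level of the geometry. The calculation assigns this step a barrier of 44.1 kcal/mol in electronic energy above the reactant at its lowest located minimum at B3LYP-D3(BJ)/def2-SVP in the gas phase. The next entry is a barrier of 43.8 kcal/mol in electronic energy above the reactant at its lowest located minimum at B3LYP/def2-SVP//B3LYP-D3(BJ)/def2-SVP in the gas phase. Then comes a barrier of 49.1 kcal/mol in electronic energy above the reactant at its lowest located minimum at PBE0-D3(BJ)/def2-SVP//B3LYP-D3(BJ)/def2-SVP in the gas phase. After it stands a barrier of 45.0 kcal/mol in electronic energy above the reactant at its lowest located minimum at ωB97X-D/def2-SVP//B3LYP-D3(BJ)/def2-SVP in the gas phase. The series closes with a barrier of 37.8 kcal/mol in electronic energy above the reactant at its lowest located minimum at M06-2X/def2-TZVP//B3LYP-D3(BJ)/def2-SVP in the gas phase.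

What separates the diazo ketone from the nitrogen molecule and the ketene? For the overall change the calculation yields a reaction energy of -19.5 kcal/mol in electronic energy between the separate, relaxed molecules of the two sides at B3LYP-D3(BJ)/def2-SVP in the gas phase. The next entry is a reaction energy of -23.0 kcal/mol in electronic energy between the separate, relaxed molecules of the two sides at B3LYP/def2-SVP//B3LYP-D3(BJ)/def2-SVP in the gas phase. Then comes a reaction energy of -16.3 kcal/mol in electronic energy between the separate, relaxed molecules of the two sides at PBE0-D3(BJ)/def2-SVP//B3LYP-D3(BJ)/def2-SVP in the gas phase. After it stands a reaction energy of -22.4 kcal/mol in electronic energy between the separate, relaxed molecules of the two sides at ωB97X-D/def2-SVP//B3LYP-D3(BJ)/def2-SVP in the gas phase. The series closes with a reaction energy of -30.2 kcal/mol in electronic energy between the separate, relaxed molecules of the two sides at M06-2X/def2-TZVP//B3LYP-D3(BJ)/def2-SVP in the gas phase.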